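`COC(=O)C[C:8]#[N+:1][S-:2].C[C:5]#[C:4]C=O`

The bonds to be made are C8-C5 and S2-C4, and the drawing of `COC(=O)C[C:8]#[N+:1][S-:2].C[C:5]#[C:4]C=O>>COC(=O)C[c:8]1[n:1][s:2][c:4](C=O)[c:5]1C` parts no pair of bonded atoms.

As drawn, from left to right, this step is a 1,3-dipolar cycloaddition of a nitrile sulfide to an alkyne.

What is the molecule that brings C8 and S2? It is the nitrile sulfide `COC(=O)C[C:8]#[N+:1][S-:2]`. C8 is triply bonded to N1, which carries the positive formal charge, and S2 is bonded to N1 and carries the negative one. S2 bears nothing further. C8 bears a methylene group, and that methylene leads to a methyl ester.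

What is its partner? It is the alkyne `C[C:5]#[C:4]C=O`, with C5 and C4 joined by the triple bond. C5 bears a methyl group and C4 an aldehyde group, and neither carbon carries a hydrogen.

Which end meets which? C8 meets the methyl-bearing C5, and S2 meets the aldehyde-bearing C4.

What stands on the right? One molecule, `COC(=O)C[c:8]1[n:1][s:2][c:4](C=O)[c:5]1C`, with a five-membered ring of C8, N1, S2, C4 and C5. Neither N1 nor S2 carries a formal charge there. No triple bond remains in this molecule, and the atoms that held the two triple bonds are neighbours in the ring.

Both levels are run on one set of geometries, from B3LYP-D3(BJ)/def2-SVP; each reaction energy is taken between the separate, relaxed molecules of the two sides; electronic energies in the gas phase are used throughout.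

The reaction energy of this step is -75.3 kcal/mol at B3LYP/def2-SVP, -84.8 kcal/mol at B3LYP-D3(BJ)/def2-SVP; that is a shift of -9.5 kcal/mol.

For this class (396 counted steps), the same change of level shifts the reaction energy by -8.8 kcal/mol in the median, by -10.6 kcal/mol to -7.0 kcal/mol in eight of ten; this step, one of those counted, lies inside that span.

On a further step of the class, the class's rule gives that step's reaction energy at B3LYP-D3(BJ)/def2-SVP as the one at B3LYP/def2-SVP less 8.8 kcal/mol, give or take 1.8 kcal/mol, that span's farthest reach from its median; that margin is on the change of level alone.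

Worked on this step, -75.3 kcal/mol less 8.8 kcal/mol makes -84.1 kcal/mol, where B3LYP-D3(BJ)/def2-SVP gives -84.8 kcal/mol, a gap of 0.7 kcal/mol, inside the margin.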